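`COC(=O)c1ccc([C:3]#[N+:1][CH-:7][C:4](C)=[CH2:8])cc1>>COC(=O)c1ccc([C:3]2=[N:1][CH:7]=[C:4](C)[CH2:8]2)cc1`

`C[C:4](=[CH2:8])[CH-:7][N+:1]#[C:3]C1CCCC1>>C[C:4]1=[CH:7][N:1]=[C:3](C2CCCC2)[CH2:8]1`

Taken from left to right as drawn, each of the two reactions is a 1,5-electrocyclisation of a C-vinyl nitrile ylide.

The same chain of five atoms, C3, N1, C7, C4 and C8, stands on the left-hand side of the 4-(methoxycarbonyl)phenyl member and of the cyclopentyl member. In each reactant, C3 is triple-bonded to N1, N1 carries a positive formal charge, C7 carries a negative formal charge and one hydrogen, and C4 bears a methyl group and a double bond to the methylene end C8. The right-hand side of each reaction is an uncharged molecule with a five-membered ring that contains one nitrogen atom. The new bond C3-C8 forms between the two ends of the chain. The triple bond C3-N1 is gone, and a double bond stands between these atoms on the right-hand side. C4-C8 drops to a single bond, and C7-C4 rises to a double bond. The formal charges on N1 and C7 are gone. The one group that is changed is the substituent on C3. In the 4-(methoxycarbonyl)phenyl member it is a benzene ring joined to C3 through one ring carbon, with a methyl ester group on the opposite ring carbon; that ester group stands further off from the atoms whose bonds change. In the cyclopentyl member it is a saturated ring of five carbons, joined to C3 through one of them. On both sides of each reaction this group sits directly on C3, an atom whose bonds change: on the left-hand side at the end of the triple bond, on the right-hand side on the ring carbon between N1 and C8.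

A difference of 1.0 kcal/mol or less is too close to call; above that, the lower reaction energy is the more negative or less positive one; what is compared throughout is the electronic reaction energy in the gas phase; the structures of reactants and products were optimised once, at B3LYP-D3(BJ)/def2-SVP, and both levels use them; both reaction energies are defined alike: the difference between the reactant and the product, each at its lowest located minimum, with the left-hand side subtracted.

Taken at B3LYP/def2-SVP, the reaction energy is -42.3 kcal/mol in the 4-(methoxycarbonyl)phenyl member's case and -40.4 kcal/mol in the cyclopentyl member's, so that the 4-(methoxycarbonyl)phenyl member lies 1.9 kcal/mol lower.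

At B3LYP-D3(BJ)/def2-SVP, -43.3 kcal/mol is computed as the reaction energy of the 4-(methoxycarbonyl)phenyl member, -40.2 kcal/mol as that of the cyclopentyl member, so that the 4-(methoxycarbonyl)phenyl member lies 3.1 kcal/mol lower.

Subtracting the 4-(methoxycarbonyl)phenyl member's reaction energy from the cyclopentyl member's gives the energy of a formal exchange: the cyclopentyl member's reaction forwards, the 4-(methoxycarbonyl)phenyl member's backwards.

The shifts from B3LYP/def2-SVP to B3LYP-D3(BJ)/def2-SVP are -1.0 kcal/mol (the 4-(methoxycarbonyl)phenyl member) and +0.2 kcal/mol (the cyclopentyl member); with its sign, the difference is +1.9 kcal/mol before and +3.1 kcal/mol after the change, 1.2 kcal/mol apart.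

From 108 reactions of this class 121 pairs were formed and counted: the median sizes are 0.9 kcal/mol for the shift of a reaction energy and 0.5 kcal/mol for the change of a difference; in eight pairs out of ten the change stays at 0.9 kcal/mol or less; 87 pairs can be ranked at B3LYP/def2-SVP, and at B3LYP-D3(BJ)/def2-SVP the ranking is unchanged in 78, reversed in none and lost, as too close, in 9; this pair was itself counted for the class.

On a further pair from this class, the difference at B3LYP/def2-SVP is kept as the estimate at B3LYP-D3(BJ)/def2-SVP, with 0.9 kcal/mol either way covering eight cases out of ten; of the 87 ranked pairs the ranking survives in 78; one reaction energy alone shifts by 0.9 kcal/mol in the median, more than the 0.5 kcal/mol of a difference but short of double; the counts compare one setting with the other and give no verdict on either level.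

This pair's own difference changes by 1.2 kcal/mol between the two settings, outside the rule's 0.9 kcal/mol; the 4-(methoxycarbonyl)phenyl member stays the lower member, at B3LYP/def2-SVP and at B3LYP-D3(BJ)/def2-SVP.

How often such an estimate holds was counted on some computed cases of the class; for further cases it may hold less often.

The reaction energies are better taken from ωB97M-V/def2-TZVP, which on the same geometries gives -51.0 kcal/mol for the 4-(methoxycarbonyl)phenyl member and -48.8 kcal/mol for the cyclopentyl member.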